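`C[C:7](C)=[S+:1][O-:9].CC[C:3]#[C:8]C`

C7-C8 and O9-C3 are the bonds to be made in `C[C:7](C)=[S+:1][O-:9].CC[C:3]#[C:8]C>>CC[C:3]1=[C:8](C)[C:7](C)(C)[S:1][O:9]1`. The step drawn here, read from left to right, is a 1,3-dipolar cycloaddition of a sulfine (a thiocarbonyl oxide) to an alkyne. On the left stands the sulfine `C[C:7](C)=[S+:1][O-:9]`. Its C7 carries two methyl groups and a double bond to S1. S1 carries a formal positive charge and is joined to O9, which carries a formal negative charge. The partner is the alkyne `C[C:8]#[C:3]CC`, with a triple bond between C3 and C8; C3 carries an ethyl group and C8 a methyl group. On the right stands one neutral molecule, `CC[C:3]1=[C:8](C)[C:7](C)(C)[S:1][O:9]1`, a ring of five atoms: C3, C8, C7, S1 and O9. C7-C8 is the new bond that ties the sulfine carbon to the methyl-bearing alkyne carbon. O9-C3 is the new bond that ties the oxygen to the ethyl-bearing alkyne carbon. C7-S1 drops to a single bond. The triple bond between C3 and C8 is a double bond in the ring. No bond is broken outright in the drawing, and both formal charges are gone on the product side. The comparison is of electronic energies in the gas phase; both levels are run on one set of geometries, from B3LYP-D3(BJ)/def2-SVP; a reaction energy is the difference between the separate, relaxed molecules of the two sides. This step's reaction energy reads -56.7 kcal/mol at B3LYP-D3(BJ)/def2-SVP and -46.5 kcal/mol at ωB97M-V/def2-TZVP: a shift of +10.2 kcal/mol. Within the class, over 679 counted steps, shifts run from +9.0 kcal/mol to +13.7 kcal/mol in eight cases of ten, with a median of +11.6 kcal/mol; among those counted, this step lies inside that span. For a further step in this class, its reaction energy at B3LYP-D3(BJ)/def2-SVP plus 11.6 kcal/mol stands for the one at ωB97M-V/def2-TZVP; the margin is 2.6 kcal/mol, that span's farthest reach from its median; such a margin covers the move from one level to the other and says nothing of the error left at the second. On this step: -56.7 kcal/mol plus 11.6 kcal/mol gives -45.1 kcal/mol; the value computed at ωB97M-V/def2-TZVP is -46.5 kcal/mol, 1.4 kcal/mol away, inside the margin.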